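`CC(=O)[C:1]#[N+:2][O-:6].CN(C)C(=O)[C:3]#[CH:4]`

The ring in which the bonds change has five atoms, C1, N2 and O6 from one molecule and C3 and C4 from the other: `CC(=O)[C:1]#[N+:2][O-:6].CN(C)C(=O)[C:3]#[CH:4]>>CC(=O)[c:1]1[n:2][o:6][c:3](C(=O)N(C)C)[cH:4]1`. One molecule is a nitrile oxide. Its carbon C1 is triple-bonded to N2, which carries the positive charge, and the oxygen O6 on N2 carries the negative one. An acetyl group sits on C1, with its ketone carbonyl directly attached to that reacting carbon. The other molecule is a terminal alkyne. Its inner carbon C3 bears the carbonyl of a dimethylamide group, and its end carbon C4 bears one hydrogen. Two bonds form as the molecules meet: C1-C4 forms between the nitrile oxide carbon and the alkyne end, and O6-C3 forms between the oxygen and the inner alkyne carbon. The triple bonds C1-N2 and C4-C3 each drop to a double bond. The product is an isoxazole, a new ring of five atoms. In it the acetyl group stands on C1, next to N2, and the dimethylamide group on C3, next to O6, with the lone ring hydrogen on C4. For this reaction's class there is a card (the numbers of one class's reactions, counted together), made from 42 reactions that we computed ourselves; as drawn, each is a 1,3-dipolar cycloaddition of a nitrile oxide to an alkyne; these reactions all pair a nitrile oxide with a terminal alkyne; where a reaction has more than one path, the card counts the one that bonds the substituted carbon of the alkyne to the oxygen end of the dipole. A barrier counts from the separated molecules; all energies are electronic, at ωB97M-V/def2-TZVP//B3LYP-D3(BJ)/def2-SVP in the gas phase. Half of the card's barriers lie under 11.2 kcal/mol, half over it; the middle eight tenths reach from 8.6 kcal/mol to 14.7 kcal/mol. The card's test on itself: each member is left out in turn and given the median of the others; the mean absolute error is 2.3 kcal/mol, and 50% of the estimates lie within two kcal/mol. Estimated from the other members alone, this reaction's barrier is 11.3 kcal/mol. Computed, this reaction's barrier comes to 8.6 kcal/mol. That lies at the lower edge of the span of the card's middle eight tenths, within 0.1 kcal/mol of that end. By 2.7 kcal/mol the estimate is too high: a miss about as large as the card's mean error, 2.3 kcal/mol. At the saddle point, the card has C1-C4 between 2.10 Å and 2.21 Å in eight of ten reactions and estimates 2.16 Å; calculated: 2.13 Å; the card has O6-C3 between 2.39 Å and 3.02 Å in eight of ten reactions and estimates 2.68 Å; calculated: 2.69 Å.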